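The question is which bonds the step `C/[N+:3]([O-:7])=[N:9]/C(F)(F)F.CO[CH:5]=[CH2:2]>>CO[C@@H:5]1[O:7][N:3](C)[N:9](C(F)(F)F)[CH2:2]1` has to make and change, and how high its barrier is.

N9-C2 and O7-C5 are the two bonds that have to be made. No bond has to be broken outright: N9-N3 drops to a single bond and C2-C5 drops to a single bond. The reactant with the trifluoromethyl group holds a chain of three heteroatoms, O7, N3 and N9. N3 carries a formal plus charge and a methyl group, and it is bonded to O7, which carries a formal minus charge. A double bond joins N3 to N9, and N9 bears the trifluoromethyl group. The ends of this chain are O7 and N9, and these are the two atoms of the chain that take up new bonds.

The other reactant is a methyl vinyl ether. C5 carries the methoxy group and one hydrogen, C2 is the methylene end, and C2-C5 is the double bond. The labels fix the pairing as drawn: N9 joins C2, and O7 joins C5. C5 therefore holds two oxygens in the product, O7 and the oxygen of the methoxy group, and C2 is a methylene group between C5 and N9. N3 is the middle atom of the chain and takes up no new bond. It keeps its methyl group, and in the product both N3 and O7 are neutral as drawn.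

The product is a five-membered ring that runs C5, O7, N3, N9, C2 and back to C5, with the methyl group on N3, the trifluoromethyl group on N9 and the methoxy group on C5, the one stereocentre drawn. At the transition state the reacting atoms form a ring of five atoms, and the shape is endo. How high that saddle point stands is the next thing to settle.

No structure was relaxed in a solvent: each number there rests on single points at the gas-phase geometries and is set against the gas phase; energies are electronic, at B3LYP-D3(BJ)/def2-SVP, the barrier counted from the complex of the two partners; 0.5 kcal/mol or less counts as about the same. The calculation gives this step a barrier of 22.4 kcal/mol in the gas phase. In acetonitrile the conductor-like model raises the barrier by 0.3 kcal/mol and SMD leaves it unchanged to the tenth of a kcal/mol: both count as about the same as in the gas phase. In toluene the conductor-like model raises the barrier by 0.2 kcal/mol and SMD lowers it by 0.3 kcal/mol: both count as about the same as in the gas phase. In the conductor-like model the barrier comes out about the same in acetonitrile and in toluene: 0.1 kcal/mol apart.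

The charges are IAO charges. The labelled atoms are O7, N3 and N9 of the reactant with the trifluoromethyl group and C2 and C5 of the ether, and at them N9-C2 and O7-C5 form, N9-N3 and C2-C5 drop to single bonds, and N3-O7 is drawn as a single bond on both sides. The labelled atoms bear 0.24 e less charge, whatever its sign, at the transition state than at the reactant end of the path. In every 100 steps computed alike whose labelled atoms bear over 0.10 e less charge, signs aside, at the transition state, acetonitrile in the conductor-like model lowers the barrier in 31, raises it in 33 and leaves it about the same in 36: this step belongs to the 36 with about the same barrier; in SMD acetonitrile leaves this step's barrier about the same.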